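Exam question: how high is the barrier of the step below, and how far does that number differ from level to level on one set of geometries?

The step as drawn is `Fc1ccc([C:5]#[N+:9][CH2-:7])cc1.c1cncc([C:4]#[CH:2])c1>>Fc1ccc([C:5]2=[N:9][CH2:7][C:4](c3cccnc3)=[CH:2]2)cc1`.

In the first molecule, C5 carries a benzene ring with fluorine opposite the point of attachment, and C5 is triple-bonded to N9, which bears the formal positive charge. N9 is joined to C7, a methylene end with the formal negative charge. In the second molecule, C4 carries a pyridine ring through the ring carbon meta to the nitrogen, and C2, at the end of the triple bond, carries a hydrogen. Two bonds must form on the way to the right side: C5-C2 and C7-C4. The product holds a five-membered ring containing N9, with the fluorinated ring on C5 and the pyridine ring on C4. C2-C4 and C5-N9 are each drawn triple on the left and double on the right.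

As drawn, from left to right, this step is a 1,3-dipolar cycloaddition of a nitrile ylide to an alkyne.

The saddle point of this step and the minima on both sides were optimised at B3LYP-D3(BJ)/def2-SVP. Every other level here is a single point on those geometries. Three questions are open. What does going to each of the other levels do to the barrier? What barrier stands at each level? What reaction energy stands at each level?

Unless the sentence names something else, read every energy as electronic energy at B3LYP-D3(BJ)/def2-SVP in the gas phase and every barrier as measured from the separated molecules.

Take the shifts in turn. The first single point keeps the geometries and changes only the basis set: going from B3LYP-D3(BJ)/def2-SVP to B3LYP-D3(BJ)/def2-TZVP//B3LYP-D3(BJ)/def2-SVP, in electronic energy in the gas phase, raises the barrier, counted from the separated molecules, by 1.9 kcal/mol. For the next level, going from B3LYP-D3(BJ)/def2-SVP to M06-2X/def2-TZVP//B3LYP-D3(BJ)/def2-SVP, in electronic energy in the gas phase, raises the barrier, counted from the separated molecules, by 4.1 kcal/mol. For the one after it, going from B3LYP-D3(BJ)/def2-SVP to ωB97M-V/def2-TZVP//B3LYP-D3(BJ)/def2-SVP, in electronic energy in the gas phase, raises the barrier, counted from the separated molecules, by 3.9 kcal/mol. Two levels remain, and they share a functional and differ in basis set. With the first of them, going from B3LYP-D3(BJ)/def2-SVP to ωB97X-D/def2-SVP//B3LYP-D3(BJ)/def2-SVP, in electronic energy in the gas phase, raises the barrier, counted from the separated molecules, by 2.7 kcal/mol. With the second, going from B3LYP-D3(BJ)/def2-SVP to ωB97X-D/def2-TZVP//B3LYP-D3(BJ)/def2-SVP, in electronic energy in the gas phase, raises the barrier, counted from the separated molecules, by 4.6 kcal/mol.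

Now the barriers themselves, in the same order of levels, with the geometry's own level at the head. In the calculation, the barrier in electronic energy above the separated molecules in the gas phase, always with the saddle point and the minima on both sides as optimised at B3LYP-D3(BJ)/def2-SVP, comes to 4.1 kcal/mol at B3LYP-D3(BJ)/def2-SVP, 6.0 kcal/mol at B3LYP-D3(BJ)/def2-TZVP, 8.2 kcal/mol at M06-2X/def2-TZVP, 8.0 kcal/mol at ωB97M-V/def2-TZVP, 6.8 kcal/mol at ωB97X-D/def2-SVP and 8.7 kcal/mol at ωB97X-D/def2-TZVP.

The reaction energies come in that order too. The geometry's own level opens with a reaction energy of -94.3 kcal/mol at B3LYP-D3(BJ)/def2-SVP in the gas phase, in electronic energy, between the separate, relaxed molecules of the two sides. The change of basis set brings a reaction energy of -88.4 kcal/mol at B3LYP-D3(BJ)/def2-TZVP//B3LYP-D3(BJ)/def2-SVP in the gas phase, in electronic energy, between the separate, relaxed molecules of the two sides. The next level comes to a reaction energy of -92.2 kcal/mol at M06-2X/def2-TZVP//B3LYP-D3(BJ)/def2-SVP in the gas phase, in electronic energy, between the separate, relaxed molecules of the two sides. The one after it gives a reaction energy of -96.8 kcal/mol at ωB97M-V/def2-TZVP//B3LYP-D3(BJ)/def2-SVP in the gas phase, in electronic energy, between the separate, relaxed molecules of the two sides. Of the two levels that share a functional, the first yields a reaction energy of -101.7 kcal/mol at ωB97X-D/def2-SVP//B3LYP-D3(BJ)/def2-SVP in the gas phase, in electronic energy, between the separate, relaxed molecules of the two sides. The second yields a reaction energy of -96.2 kcal/mol at ωB97X-D/def2-TZVP//B3LYP-D3(BJ)/def2-SVP in the gas phase, in electronic energy, between the separate, relaxed molecules of the two sides.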